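Bonds to make and break in `c1cc(F)cc2c1oc(n2)-n1c2CCCCc2n[c:8]1[O-:3].[Br:1][CH2:5]C=C>>C=C[CH2:5][O:3][c:8]1n(c2c(CCCC2)n1)-c1nc2c(ccc(c2)F)o1.[Br-:1]`: O3-C5 forms, C5-Br1 breaks. In kind, the step is a displacement of halide from an alkyl halide by an aryloxide.

In the substrate O3 is bonded to C8 and carries the formal negative charge. C8 belongs to a five-membered ring with two nitrogens, and one of those nitrogens bears a fused bicyclic group holding the fluorine. In the allyl bromide C5 is the methylene carbon between the vinyl group and Br1. In the product O3 is bonded to both C8 and C5, and Br1 stands alone as the anion.

Open questions for these notes: how high is the saddle point of this step? Does that height stay put when the kind of energy changes? And how much depends on where the count begins?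

Convention: energies are gas-phase electronic energy, counted from the separated molecules, except where stated. Both energies and geometries were obtained with a neural network potential, OrbMol v2. Computed, the step has a 3.9 kcal/mol barrier, in electronic energy, above the separate molecules. A single initial conformer stands behind the barrier.

Kind of energy next, and here the one move to make is from bare electronic energy to free energy. The treatment of the soft vibrations places each vibration between an oscillator and a free rotor, and the softer the vibration, the closer to the rotor. Free energy (low modes treated after Grimme, 1 atm and 298 K) instead of electronic energy lifts the barrier measured from the isolated molecules by 13.9 kcal/mol. The step now carries a 17.8 kcal/mol barrier, in free energy, above the separate molecules.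

Last, the zero of the count. With two partners there are two zeros on offer, and the numbers so far use the separate molecules. The other one gives a 16.6 kcal/mol barrier, in electronic energy, above the complex of both partners. The electronic barrier is 12.7 kcal/mol higher from the complex of the two partners than from the isolated molecules. For free energy the same zero gives an 18.5 kcal/mol barrier, in free energy, above the partners' complex. The potential was trained to match ωB97M-V/def2-TZVPD.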